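Student: When somebody quotes "the barrier" of this cycloaddition, which number do they mean?

Let us start from the two molecules as drawn. In `Cl[c:2]1o[cH:5][cH:3][cH:8]1` the five-membered ring holds one oxygen, and that oxygen is flanked by C2 and C5. C2 bears a chlorine; C5 bears a hydrogen. In `N#C/[CH:9]=[CH:4]/Cl` the double bond C9-C4 has a cyano group on C9 and a chlorine on C4, on opposite sides. In going to `N#C[C@@H:9]1[C@@:2]2(Cl)O[C@H:5]([CH:3]=[CH:8]2)[C@H:4]1Cl`, C2-C9 forms and C5-C4 forms. C2-C8 drops to a single bond, C3-C5 drops to a single bond, C9-C4 drops to a single bond, and C8-C3 rises to a double bond. The ring oxygen ends up as a bridge between C2 and C5. At the transition state the reacting atoms form a ring of six, and the approach is endo.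

From the structures alone, the forecaster reasoned that the cyano group should make the alkene a good acceptor for the ring. It expected the two chlorines and the endo placement to push the climb above that of a plain case. The forecaster thought that two new single bonds would make the product side the better one in energy, and it expected the gain to be tempered by what the five-membered ring gives up.

Before any energy, the convention: barriers are counted from the separated molecules; unless something else is named they are given in electronic energy, in the gas phase, at ωB97M-V/def2-TZVP//B3LYP-D3(BJ)/def2-SVP. With that fixed, the calculation finds a barrier of 20.0 kcal/mol in electronic energy above the separated molecules at ωB97M-V/def2-TZVP//B3LYP-D3(BJ)/def2-SVP in the gas phase. The blind forecast of 23.0 kcal/mol for the barrier in electronic energy above the separated molecules at ωB97M-V/def2-TZVP//B3LYP-D3(BJ)/def2-SVP in the gas phase was 3.0 kcal/mol too high. For the whole step it gives a reaction energy of -16.4 kcal/mol in electronic energy between the separate, relaxed molecules of the two sides at ωB97M-V/def2-TZVP//B3LYP-D3(BJ)/def2-SVP in the gas phase. On that energy, the blind forecast of -15.0 kcal/mol for the reaction energy in electronic energy between the separate, relaxed molecules of the two sides at ωB97M-V/def2-TZVP//B3LYP-D3(BJ)/def2-SVP in the gas phase was 1.4 kcal/mol too high, which counts as a hit.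

Now change the starting point of the count. The two partners can settle into a complex, and from there the same saddle point has a barrier of 25.2 kcal/mol in electronic energy above the complex of the two partners at ωB97M-V/def2-TZVP//B3LYP-D3(BJ)/def2-SVP in the gas phase.

Then keep the geometries and change the level: the barrier in electronic energy above the separated molecules in the gas phase, always with the saddle point and the minima on both sides as optimised at B3LYP-D3(BJ)/def2-SVP, comes to 16.7 kcal/mol at B3LYP-D3(BJ)/def2-SVP, 15.7 kcal/mol at B3LYP-D3(BJ)/6-31G(d), 20.3 kcal/mol at B3LYP-D3(BJ)/def2-TZVP, 20.8 kcal/mol at M06-2X/def2-TZVP and 20.0 kcal/mol at ωB97M-V/def2-TZVP. Against the geometry's own level, in electronic energy in the gas phase, the change from B3LYP-D3(BJ)/def2-SVP to B3LYP-D3(BJ)/def2-TZVP//B3LYP-D3(BJ)/def2-SVP raises the barrier, counted from the separated molecules, by 3.6 kcal/mol. Likewise, in electronic energy in the gas phase, the change from B3LYP-D3(BJ)/def2-SVP to M06-2X/def2-TZVP//B3LYP-D3(BJ)/def2-SVP raises the barrier, counted from the separated molecules, by 4.1 kcal/mol.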